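`CC(C)/[CH:5]=[S+:1]/[O-:6].C[C:2](C)=[CH:3]OC(F)(F)F>>CC(C)[C@@H:5]1[S:1][O:6][C:2](C)(C)[C@@H:3]1OC(F)(F)F`

`CC(C)/[CH:5]=[S+:1]/[O-:6].C[C:2](C)=[CH:3]C=O>>CC(C)[C@@H:5]1[S:1][O:6][C:2](C)(C)[C@@H:3]1C=O`

Read from left to right, both reactions drawn here are of one class: each is a 1,3-dipolar cycloaddition of a sulfine (a thiocarbonyl oxide) to an alkene.

The single change between the two structures is the group on C3: a trifluoromethoxy group in the trifluoromethoxy member, a formyl group in the formyl member. In the trifluoromethoxy member, an oxygen atom links C3 to a carbon that bears three fluorines; in the formyl member, C3 is bonded directly to the formyl carbon, which is double-bonded to its oxygen and bears one hydrogen. The sulfine is one and the same molecule in both reactions: S1 stands between C5 and O6, with a positive formal charge on S1 and a negative one on O6, and C5 bears one hydrogen and an isopropyl group. In each alkene, C3 is double-bonded to C2, which bears two methyl groups, and C3 also bears one hydrogen.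

In both reactions two bonds form, C5-C3 and O6-C2, and these join the two ends of the sulfine to the two alkene carbons. C5-S1 drops to a single bond, and so does C3-C2. No two atoms that are bonded in the reactants are parted in the products. The varied group stands directly on C3, an atom of the new bond C5-C3, and one bond away from C2.

Each product is a neutral, saturated five-membered ring running through C5, S1, O6, C2 and C3. In that ring, C5 bears the isopropyl group, C2 the two methyl groups, and C3 the varied group.

The two barriers have the same kind of zero: the separated molecules; two barriers that lie 1.0 kcal/mol or less apart count as too close to call; the geometries come from B3LYP-D3(BJ)/def2-SVP for both kinds of energy, the harmonic frequencies from the same level; the level B3LYP-D3(BJ)/def2-SVP and the gas phase apply to every barrier here; for the free energies every molecule counts as an ideal gas at 1 atm and 298.15 K; from two separated molecules a barrier in free energy also counts the free motion that is lost when the two move as one at the saddle point, which the electronic energy leaves out.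

In electronic energy the barrier is 6.6 kcal/mol for the trifluoromethoxy member and 3.0 kcal/mol for the formyl member: the formyl member has the lower barrier, by 3.6 kcal/mol.

In free energy one finds a barrier of 21.5 kcal/mol for the trifluoromethoxy member and of 18.6 kcal/mol for the formyl member: the two lie 2.9 kcal/mol apart, and the formyl member has the lower barrier.

Going from electronic energy to free energy, the barrier of the trifluoromethoxy member moves by +14.9 kcal/mol, that of the formyl member by +15.6 kcal/mol; the formyl member's barrier less the trifluoromethoxy member's makes a gap of -3.6 kcal/mol before the change and of -2.9 kcal/mol after, a move of 0.7 kcal/mol.

Taking the counted pairs of the class together, 436 pairs of 356 reactions, a barrier's move has a median size of 14.8 kcal/mol, a gap's move one of 0.4 kcal/mol, and eight of ten gaps move by no more than 0.8 kcal/mol; 297 of the pairs have a gap that is called in electronic energy: in free energy the order is kept in 245 of these, turned round in none and too close to call in 52; this pair is among those counted.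

As for a further pair of this class, the gap in free energy is estimated as the gap in electronic energy, plus or minus 0.8 kcal/mol in eight cases of ten; a barrier by itself moves by 14.8 kcal/mol in the median, at least twice as far as a gap (0.4 kcal/mol); how true the harmonic treatment is lies outside these numbers.

This pair's gap moves by 0.7 kcal/mol, within the allowance of 0.8 kcal/mol; and the order stands: the lower barrier is the formyl member's in electronic energy and in free energy.

How often such an estimate holds was counted on some computed cases of the class; for further cases it may hold less often.

Oxidised sulfur needs a larger basis than def2-SVP. B3LYP-D3(BJ)/def2-SVP puts the electronic barriers too low: on the same geometries ωB97M-V/def2-TZVP gives 17.8 kcal/mol for the trifluoromethoxy member and 13.3 kcal/mol for the formyl member.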